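The question is which bonds change in `Nc1cc([NH2:1])[cH:9][nH]1>>Nc1cc([NH3+:1])[c-:9][nH]1`, how high the barrier of this step is, and what margin belongs on a further step of its class. Two bonds have to change: N1-H9 forms and C9-H9 breaks. A class here gathers steps in which the same bonds change; in this step a hydrogen-nitrogen bond forms and a carbon-hydrogen bond breaks; its fellow members are steps that start from one molecule, from two public data sets, recomputed here. The class takes in which changing bonds share an atom and leaves out all else in a structure; in size the members go up to 9 non-hydrogen atoms. The reactant `[NH2:1]c1[cH:9][nH]c(N)c1` is a diaminopyrrole, a five-membered ring of four carbons and one nitrogen, and that ring nitrogen bears a hydrogen of its own. Two amino groups stand on ring carbons, and one ring carbon bearing a hydrogen separates these two. N1 is the nitrogen of one amino group: it bears two hydrogens and has a single bond to the ring carbon next to C9. C9 is a ring carbon with three neighbours: H9, the ring nitrogen and the ring carbon that bears N1. C9 and N1 have no bond to each other; one ring carbon stands between them, and H9 is the atom that the two changing bonds share. The product `Nc1cc([NH3+:1])[c-:9][nH]1` has the new bond N1-H9: N1 now bears three hydrogens and a formal positive charge, and C9 bears no hydrogen and a formal negative charge. The two barriers are taken from the minimum at the reactant end of the path; one level serves throughout, B3LYP-D3(BJ)/def2-SVP, for geometries and harmonic frequencies too; free energies are for an ideal gas at 1 atm, 298.15 K; in this class one molecule passes through the saddle point. To reach a free energy of activation the electronic barrier is corrected for zero-point energy, for thermal enthalpy and, through minus the temperature times its change, for entropy. In free energy the barrier of this step reads 72.5 kcal/mol, in electronic energy 74.7 kcal/mol: they differ by the correction, -2.2 kcal/mol. 197 steps counted for the class: a median correction of -3.7 kcal/mol, four in five between -4.4 kcal/mol and -3.0 kcal/mol; this step's correction lies over that range. With only the electronic barrier of a further step in hand: take off 3.7 kcal/mol, keep 0.7 kcal/mol as margin; at least four of five counted steps lay inside. For this step the median correction gives 71.0 kcal/mol, the computed barrier 72.5 kcal/mol: a gap of 1.5 kcal/mol, outside the margin.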